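The question: for the step `CC[CH:5]=[N+:8]=[N-:6].CN(C)C(=O)C[C:1]#[CH:2]>>CC[C@H:5]1[N:8]=[N:6][CH:2]=[C:1]1CC(=O)N(C)C`, how high is the barrier, how long are the forming bonds at the transition state, and where on the path does that saddle point lie?

The forecaster reasoned that the ethyl group on C5 should raise the nucleophilic character of the diazo carbon, so C5 should be the atom that leads the attack. The step drawn here, read from left to right, is a 1,3-dipolar cycloaddition of a diazo compound to an alkyne. In this step, partner A is `CC[CH:5]=[N+:8]=[N-:6]`, which bears C5, N6 and N8, and partner B is `[CH:2]#[C:1]CC(=O)N(C)C`, which bears C1 and C2. As drawn, C5 carries the ethyl group and C1 carries a methylene that links it to the dimethylamide group. N6 is the terminal nitrogen of the diazo unit, N8 is the central one, and C2 is the alkyne carbon that bears hydrogen. C5-C1 and N6-C2 are the new bonds, and they close a five-membered ring of C5, N8, N6, C2 and C1. In the drawn product, C5 is a saturated stereogenic carbon, while double bonds join N8 to N6 and C1 to C2.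

The forecaster reasoned that the alkyne would be a poor partner. It argued that the methylene would keep the amide group out of conjugation with C1. The forecaster concluded that the barrier should exceed that of an alkyne with a directly attached carbonyl. It should still stay under that of a bare alkyne, given the alkyl group on C5. The forecaster reasoned that counting from a complex of the partners would make the figure a bit larger than counting from free reactants. It expected C5-C1 to form between the nucleophilic diazo carbon and the substituted alkyne carbon, and it expected N6-C2 to span a greater distance at the saddle point. Both distances should stay well above their final values, and the alkyne should be only mildly bent, so the forecaster judged that the transition state would be early.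

Now the calculation. The path has a single stage. Begin with the carbon-carbon contact at the saddle point: the optimised structure has C5-C1 measuring 2.27 Å at the transition state. The forecast of 2.25 Å for C5-C1 is 0.02 Å shorter than the calculated value and counts as a hit. The nitrogen end comes next, with N6-C2 measuring 2.32 Å. The forecast of 2.50 Å for N6-C2 is 0.18 Å longer than the calculated value. In the finished ring, the computed structure has C5-C1 measuring 1.50 Å at the product end of the path and N6-C2 measuring 1.42 Å.

How far have the bonds come? Here the bond orders are of Wiberg's kind, in the IAO basis and the charges are IAO charges, at B3LYP-D3(BJ)/def2-SVP. The saddle point carries a C5-C1 bond order of 0.30 at the transition state and an N6-C2 bond order of 0.26. Among the bonds already present in the partners, it has a C5-N8 bond order of 1.31, a C1-C2 bond order of 2.57 and an N8-N6 bond order of 2.29. In terms of progress, C5-C1 has made 29% of its change in bond order, and N6-C2 has made 23% of its change in bond order. On average the two forming bonds stand at 26% of their change in bond order, and the calculation assigns a synchronicity of 0.88 at the transition state. The blind forecast that the transition state would be early holds: the saddle point is early.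

That leaves the energies. Here, unless something else is named, barriers are counted from the complex of the two partners and given in electronic energy, in the gas phase, at ωB97M-V/def2-TZVP//B3LYP-D3(BJ)/def2-SVP. Over the whole step, the calculation has a reaction energy of -52.6 kcal/mol between the minima at the two ends of the path, in electronic energy at ωB97M-V/def2-TZVP//B3LYP-D3(BJ)/def2-SVP in the gas phase. For the climb to the saddle point, the barrier in electronic energy above the complex of the two partners in the gas phase, always with the saddle point and the minima on both sides as optimised at B3LYP-D3(BJ)/def2-SVP, comes to 18.5 kcal/mol at B3LYP-D3(BJ)/def2-SVP, 21.4 kcal/mol at M06-2X/6-311+G(d,p), 20.8 kcal/mol at ωB97X-D/def2-SVP, 22.2 kcal/mol at ωB97X-D/def2-TZVP and 20.5 kcal/mol at ωB97M-V/def2-TZVP. The blind forecast of 17.0 kcal/mol for the barrier in electronic energy above the complex of the two partners at ωB97M-V/def2-TZVP//B3LYP-D3(BJ)/def2-SVP in the gas phase lies 3.5 kcal/mol under the calculated value.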